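Student: Can you walk me through this step, from the reactant end of its path to the product end?

Tutor: Gladly, and we begin with the drawing: `COc1ccc([S@:1](=[O:2])[S:8][CH3:7])cc1>>COc1ccc([S:1][OH:2])cc1.[S:8]=[CH2:7]`. On the left, S1 carries three neighbours: a benzene ring with a methoxy group opposite S1, the oxygen O2 and the second sulfur S8. S8 carries a methyl group whose carbon is C7, and H7 is one of the hydrogens on C7. Walk along the chain O2, S1, S8, C7, H7: five atoms, with O2 at one end and H7 at the other. On the right stand two separate molecules. S1 keeps the ring and O2, and O2 now carries the former H7. S8 keeps C7 and the two remaining hydrogens. So H7 moves from C7 to O2, across the length of that chain. H7-O2 forms. H7-C7 breaks and S8-S1 breaks, C7-S8 rises to a double bond, and S1-O2 drops to a single bond.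

As drawn, from left to right, this step is a syn elimination of a thiosulfinate over five centres, giving a thiocarbonyl compound and a sulfenic acid.

Two things stay open for now: where on the path the transition state lies, and whether the bonds change together or one after the other. Two conventions come next. Barriers are counted from the minimum at the reactant end of the path; unless something else is named they are given in electronic energy, in the gas phase, at B3LYP-D3(BJ)/def2-SVP. The bond orders are of Wiberg's kind, in the IAO basis and the charges are IAO charges.

Now keep your eye on H7, on O2 and on S8-S1. 26% into the stretch of the path in which the bonds change, the electronic energy at B3LYP-D3(BJ)/def2-SVP in the gas phase stands at 4.5 kcal/mol above the minimum at the reactant end of the path; H7-O2 is 1.84 Å long (bond order 0.08), H7-C7 is 1.11 Å long (0.87), S8-S1 is 2.44 Å long (0.63).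

Where does the transition state lie? The transition state lies at 64% of the stretch of the path in which the bonds change. How high does that saddle point stand? The climb comes out as an 18.6 kcal/mol barrier in electronic energy above the minimum at the reactant end of the path at B3LYP-D3(BJ)/def2-SVP in the gas phase. Beside it stands a 30.4 kcal/mol barrier in electronic energy above the minimum at the reactant end of the path at ωB97M-V/def2-TZVP//B3LYP-D3(BJ)/def2-SVP in the gas phase.

Now take H7 again, the atom shared by two of the changing bonds. Do H7-C7 and H7-O2 change together or one after the other? Along the path H7-C7 and H7-O2 change together. What about S8-S1, the bond between the two sulfur atoms? S8-S1 is half changed at 60% of the stretch of the path in which the bonds change. How far have the three bonds come at the transition state? At the transition state, H7-O2, H7-C7 and S8-S1 are about equally far along. The three forming and breaking bonds have made 61% of their change in bond order at the transition state, on average: by that measure (under 40% early, over 60% late) it is late; where it lies on the way, in per cent of the stretch, is another measure. Along the path the bonds change in one stage.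

Beyond the saddle point, look again at H7 and at S8-S1. 75% into the stretch of the path in which the bonds change, the electronic energy at B3LYP-D3(BJ)/def2-SVP in the gas phase stands at 16.8 kcal/mol above the minimum at the reactant end of the path; H7-O2 is 1.03 Å long (bond order 0.69), H7-C7 is 1.67 Å long (0.18), S8-S1 is 2.65 Å long (0.28). The point at 75% of that stretch is not the path's end: its energy stands 2.5 kcal/mol above the minimum at the product end of the path. The calculation gives a reaction energy of 14.3 kcal/mol in electronic energy between the minima at the two ends of the path at B3LYP-D3(BJ)/def2-SVP in the gas phase. Oxidised sulfur needs a larger basis than def2-SVP. With the geometries unchanged, a better level, ωB97M-V/def2-TZVP, gives this step a reaction energy of +24.5 kcal/mol.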